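The groups on and next to the reacting atoms can be read off the drawn reaction, `CC(C)(OC(F)(F)F)[C:4]#[CH:1].C1CO[BH:6]O1>>CC(C)(OC(F)(F)F)/[CH:4]=[CH:1]/[B:6]1OCCO1`.

The step drawn here, read from left to right, is a hydroboration of an alkyne by a free monomeric borane, boron and hydrogen adding to one side over four centres.

In the alkyne `[CH:1]#[C:4]C(C)(C)OC(F)(F)F`, the terminal carbon C1 carries one hydrogen and is bonded to C4. C4 has no hydrogen. Its substituent is a saturated carbon that bears two methyl groups and a trifluoromethoxy group, whose oxygen links that carbon to the trifluoromethyl group. The saturated carbon has no hydrogen of its own. The borane `[BH:6]1OCCO1` is a ring of five atoms: B6, two oxygens and two methylene carbons. B6 stands between the two oxygens and carries H6 as its third substituent.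

Three drawn bonds change between these named atoms. B6-H6 breaks. C1-B6 forms at the terminal carbon, and C4-H6 forms at the substituted carbon. C1-C4 is drawn as a triple bond in the alkyne and as a double bond in the product `CC(C)(/[CH:4]=[CH:1]/[B:6]1OCCO1)OC(F)(F)F`. In that product C1 bears the boron ring and one hydrogen, while C4 bears the former H6 and the saturated carbon. The boron ring and the saturated carbon stand trans across the double bond as drawn.

The geometries come from B3LYP-D3(BJ)/def2-SVP; the barriers, electronic energies in the gas phase, count from the separated molecules. The barrier of this step: 32.8 kcal/mol at B3LYP-D3(BJ)/def2-SVP; 37.9 kcal/mol at B3LYP-D3(BJ)/def2-TZVP; the move, +5.1 kcal/mol. In its class 126 steps are computed alike, median move +4.9 kcal/mol; eight of ten are found in the span from +3.5 kcal/mol to +6.2 kcal/mol: this step lies inside that span. For a next step computed alike, put the B3LYP-D3(BJ)/def2-TZVP barrier at the B3LYP-D3(BJ)/def2-SVP barrier plus the class's median, allowance 1.4 kcal/mol: eight of ten or more of the counted steps lay inside. The bare distance between this step's two barriers is 5.1 kcal/mol; the class's median added gives a sum of 37.7 kcal/mol, 0.2 kcal/mol away: within the allowance. The 126 steps counted include this step.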